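`CC(O)([CH:2]=[O:1])[CH:8](N)[OH:5]`

The bonds to be made and broken, C2-H8 and O1-H5 on one side and C8-H8 and O5-H5 on the other, stand in the labelled reaction `CC(O)([CH:2]=[O:1])[CH:8](N)[OH:5]>>CC(O)([CH2:2][OH:1])[C:8](N)=[O:5]`. In this step a carbon-hydrogen bond forms, a hydrogen-oxygen bond forms, a carbon-hydrogen bond breaks, a hydrogen-oxygen bond breaks, a carbon-oxygen single bond becomes a double bond and a carbon-oxygen double bond becomes a single bond; the steps of its class, steps that start from one molecule, taken from two public data sets and computed anew, all share this pattern of bonds between the same elements. In the steps of one class the same bonds change and the same ones share an atom; the members have at most 10 non-hydrogen atoms.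

The reactant is a single open-chain molecule built on one unlabelled quaternary carbon. That carbon carries a methyl group, a hydroxyl group and the two carbons of the step. One of these is the aldehyde carbon C2, double-bonded to O1 and bearing one hydrogen of its own. The other is C8, a hemiaminal carbon, which bears an amino group, H8 and the hydroxyl oxygen O5 with its hydrogen H5. C2 and C8 are linked only through the quaternary carbon. C8-H8 breaks and C2-H8 forms, while O5-H5 breaks and O1-H5 forms. C8-O5 rises to a double bond, and C2-O1 drops to a single bond. At the saddle point the reacting atoms C2, H8, C8, O5, H5 and O1 form a ring of six atoms. New in the product are a primary alcohol at C2, which now bears the former H8 and whose oxygen O1 bears the former H5, and a primary amide at C8, where the amino group stands beside the carbonyl oxygen O5.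

On geometries from B3LYP-D3(BJ)/def2-SVP throughout: electronic energies in the gas phase, with barriers from the minimum at the reactant end of the path. +6.0 kcal/mol: by so much this step's barrier moves from B3LYP-D3(BJ)/def2-SVP, 38.2 kcal/mol, to ωB97M-V/def2-TZVP, 44.2 kcal/mol. Over 80 steps of the class, computed alike, that change has a median of +3.2 kcal/mol; its middle eight tenths run from +1.9 kcal/mol to +5.4 kcal/mol: this step lies over the upper end of that span. For a next step of this class computed alike, add the class's median to its barrier at B3LYP-D3(BJ)/def2-SVP and allow 2.2 kcal/mol either way for the barrier at ωB97M-V/def2-TZVP: the sum lay that near in eight of ten or more of the steps counted. If nothing is added, this step's barrier at B3LYP-D3(BJ)/def2-SVP is 6.0 kcal/mol off the one at ωB97M-V/def2-TZVP; the class's median added gives a sum of 41.4 kcal/mol, 2.8 kcal/mol away: outside the allowance. This step belongs to the 80 steps counted.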